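`O=[c:8]1[o:7][c:3](-c2ccc(C3CCCC3)cc2)[n:6][s:2]1`

The bonds at issue are C3-O7 and S2-C8 in `O=[c:8]1[o:7][c:3](-c2ccc(C3CCCC3)cc2)[n:6][s:2]1>>O=[C:8]=[O:7].c1cc([C:3]#[N+:6][S-:2])ccc1C1CCCC1`: both break, and no new bond forms. Read round the five-membered ring of the reactant, C8 carries the oxygen outside the ring and is joined to S2 and O7, while C3 is joined to O7 and N6 and bears the phenyl ring with its cyclopentyl group in the para position. On the right, C8 and O7 stand in carbon dioxide, where C8-O7 is drawn as a double bond. C3-N6 is drawn as a triple bond in the other product, with a formal positive charge on N6 and a formal negative charge on S2. The step drawn here, read from left to right, is a loss of carbon dioxide from a 1,3,4-oxathiazol-2-one to a nitrile sulfide.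

The saddle point and the minima on both sides were optimised at B3LYP-D3(BJ)/def2-SVP, and every other level named here is a single point on those geometries. How high is the barrier at the geometry's own level, and what does each of the other levels do to that number? What becomes of the reaction energy across the same levels? The level is B3LYP-D3(BJ)/def2-SVP in the gas phase and the energies are given in electronic energy, unless something else is named; a barrier is counted from the reactant at its lowest located minimum.

The shifts come first, one level at a time, and going from B3LYP-D3(BJ)/def2-SVP to M06-2X/6-31G(d)//B3LYP-D3(BJ)/def2-SVP, in electronic energy in the gas phase, raises the barrier, counted from the reactant at its lowest located minimum, by 7.3 kcal/mol. The next level keeps the basis set of the geometries and changes the functional: going from B3LYP-D3(BJ)/def2-SVP to ωB97X-D/def2-SVP//B3LYP-D3(BJ)/def2-SVP, in electronic energy in the gas phase, raises the barrier, counted from the reactant at its lowest located minimum, by 6.6 kcal/mol. The third keeps that functional and takes another basis set: going from B3LYP-D3(BJ)/def2-SVP to ωB97X-D/6-311+G(d,p)//B3LYP-D3(BJ)/def2-SVP, in electronic energy in the gas phase, raises the barrier, counted from the reactant at its lowest located minimum, by 4.1 kcal/mol.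

Now the barriers themselves, in the same order. Breaking C3-O7 and S2-C8 costs a 33.4 kcal/mol barrier in electronic energy above the reactant at its lowest located minimum at B3LYP-D3(BJ)/def2-SVP in the gas phase. The first single point gives a 40.7 kcal/mol barrier in electronic energy above the reactant at its lowest located minimum at M06-2X/6-31G(d)//B3LYP-D3(BJ)/def2-SVP in the gas phase. The second gives a 40.0 kcal/mol barrier in electronic energy above the reactant at its lowest located minimum at ωB97X-D/def2-SVP//B3LYP-D3(BJ)/def2-SVP in the gas phase. The third gives a 37.5 kcal/mol barrier in electronic energy above the reactant at its lowest located minimum at ωB97X-D/6-311+G(d,p)//B3LYP-D3(BJ)/def2-SVP in the gas phase.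

What separates the ring compound from carbon dioxide and the nitrile sulfide once the two have parted? The calculation finds a reaction energy of 14.5 kcal/mol in electronic energy between the separate, relaxed molecules of the two sides at B3LYP-D3(BJ)/def2-SVP in the gas phase. The first single point comes with a reaction energy of 19.6 kcal/mol in electronic energy between the separate, relaxed molecules of the two sides at M06-2X/6-31G(d)//B3LYP-D3(BJ)/def2-SVP in the gas phase. The second comes with a reaction energy of 18.5 kcal/mol in electronic energy between the separate, relaxed molecules of the two sides at ωB97X-D/def2-SVP//B3LYP-D3(BJ)/def2-SVP in the gas phase. The third comes with a reaction energy of 14.4 kcal/mol in electronic energy between the separate, relaxed molecules of the two sides at ωB97X-D/6-311+G(d,p)//B3LYP-D3(BJ)/def2-SVP in the gas phase.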